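The structures of the step are `c1ccc([C:2]2=[CH:8][C@H:7]3O[C@@H:4]2[CH:3]=[CH:6]3)nc1>>o1[cH:4][cH:3][cH:6][cH:7]1.c1ccc([C:2]#[CH:8])nc1`. On the left stands a bicyclic molecule whose two bridgehead carbons, C4 and C7, are joined by an oxygen bridge and by two carbon bridges of two atoms each. One carbon bridge holds the drawn double bond between C3 and C6. The other holds the drawn double bond between C2 and C8, and C2 carries a pyridine ring, joined through the ring carbon next to its nitrogen. C8 bears one hydrogen. The pyridine ring thus stands directly on a reacting atom, and that atom is bonded to the bridgehead C4. As drawn, from left to right, this step is a retro-Diels-Alder loss of an alkyne from a 7-oxanorbornadiene to a furan.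

Reading across the arrow, C4-C2 breaks and C7-C8 breaks. C3-C6 drops to a single bond, while C4-C3 and C6-C7 each rise to a double bond. C8-C2 is the triple bond of the alkyne on the right.

How high is the saddle point between these two sides? From which point on the reactant side is its height counted, and what becomes of the number when the level of theory or the medium is changed?

To begin with the convention, unless something else is named, an energy here is an electronic energy at ωB97M-V/def2-TZVP on geometries from B3LYP-D3(BJ)/def2-SVP in the gas phase, and a barrier is counted from the reactant at its lowest located minimum. On that footing the step has a barrier of 41.4 kcal/mol in electronic energy above the reactant at its lowest located minimum at ωB97M-V/def2-TZVP//B3LYP-D3(BJ)/def2-SVP in the gas phase. The left side of the step is one molecule. A second starting point gives a barrier of 41.4 kcal/mol in electronic energy above the minimum at the reactant end of the path at ωB97M-V/def2-TZVP//B3LYP-D3(BJ)/def2-SVP in the gas phase.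

The level of theory is the next thing to vary. Keeping the structures of the saddle point and of the minima on both sides as B3LYP-D3(BJ)/def2-SVP gave them, the barrier in electronic energy above the reactant at its lowest located minimum in the gas phase is 35.9 kcal/mol at B3LYP-D3(BJ)/def2-SVP, 39.6 kcal/mol at M06-2X/6-31G(d), 37.6 kcal/mol at M06-2X/def2-TZVP, 42.4 kcal/mol at ωB97X-D/6-311+G(d,p) and 41.4 kcal/mol at ωB97M-V/def2-TZVP. Each of these can also be read against the level that supplied the geometries. In electronic energy in the gas phase, the change from B3LYP-D3(BJ)/def2-SVP to M06-2X/6-31G(d)//B3LYP-D3(BJ)/def2-SVP raises the barrier, counted from the reactant at its lowest located minimum, by 3.7 kcal/mol. Next, in electronic energy in the gas phase, the change from B3LYP-D3(BJ)/def2-SVP to M06-2X/def2-TZVP//B3LYP-D3(BJ)/def2-SVP raises the barrier, counted from the reactant at its lowest located minimum, by 1.7 kcal/mol. Then, in electronic energy in the gas phase, the change from B3LYP-D3(BJ)/def2-SVP to ωB97X-D/6-311+G(d,p)//B3LYP-D3(BJ)/def2-SVP raises the barrier, counted from the reactant at its lowest located minimum, by 6.5 kcal/mol.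

The medium comes last. Going from the gas phase to a conductor-like polarizable continuum model of acetonitrile at B3LYP-D3(BJ)/def2-SVP, in electronic energy, raises the barrier, counted from the reactant at its lowest located minimum, by 1.2 kcal/mol, and going from the gas phase to the SMD (solvation model based on density) continuum model of acetonitrile at B3LYP-D3(BJ)/def2-SVP, in electronic energy, raises the barrier, counted from the reactant at its lowest located minimum, by 1.8 kcal/mol. With the second solvent, going from the gas phase to a conductor-like polarizable continuum model of toluene at B3LYP-D3(BJ)/def2-SVP, in electronic energy, moves the barrier, counted from the reactant at its lowest located minimum, by 0.6 kcal/mol, which counts as about the same, and going from the gas phase to the SMD (solvation model based on density) continuum model of toluene at B3LYP-D3(BJ)/def2-SVP, in electronic energy, raises the barrier, counted from the reactant at its lowest located minimum, by 1.5 kcal/mol.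

There remains the destination of the step, the furan and the alkyne. The step has a reaction energy in electronic energy between the minima at the two ends of the path at B3LYP-D3(BJ)/def2-SVP in the gas phase that comes to 10.7 kcal/mol. It also has a reaction energy in electronic energy between the minima at the two ends of the path at ωB97M-V/def2-TZVP//B3LYP-D3(BJ)/def2-SVP in the gas phase that comes to 14.5 kcal/mol.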